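Start with the groups on the reacting carbons, all of them readable from the reaction as drawn: `C/[N+:9]([CH2-:2])=[CH:7]\C#N.C/[CH:5]=[CH:6]/C#N>>C[N:9]1[CH2:2][C@@H:6](C#N)[C@H:5](C)[C@H:7]1C#N`. As drawn, from left to right, this step is a 1,3-dipolar cycloaddition of an azomethine ylide to an alkene.

In the ylide, N9 carries a methyl group and the formal positive charge. It has two carbon neighbours that will react. C2 is a plain methylene end with the formal negative charge and nothing on it but two hydrogens. C7 is joined to N9 by the drawn double bond and bears one hydrogen and a cyano group. One end of the ylide is therefore unsubstituted, and the other carries a cyano group.

The alkene has one group at each end of its double bond. C5 bears a methyl group and C6 a cyano group, each carbon keeps one hydrogen, and the two groups stand trans across the double bond as drawn.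

The labels fix which end meets which. The methylene end C2 meets the cyano-bearing C6, and the cyano-bearing C7 meets the methyl-bearing C5. Two bonds form in this step, C2-C6 and C7-C5, and C5-C6 and C7-N9 each drop to a single bond.

New in the product is a five-membered ring of N9, C2, C6, C5 and C7, with no formal charge left on it. The ring nitrogen keeps its methyl group, C2 is now a ring methylene, and C5 stands between the two cyano-bearing carbons. As drawn, C5, C6 and C7 are all stereocentres.

Electronic energies in the gas phase, barriers from the complex of the two partners; both levels on geometries from B3LYP-D3(BJ)/def2-SVP. At B3LYP-D3(BJ)/def2-SVP the saddle point lies 4.8 kcal/mol below the separated molecules and above the complex to which they first bind, 9.0 kcal/mol below them: the barriers here count from that complex. Keep basis-set superposition in mind: with a double-zeta basis, partners that sit close use each other's basis functions, so the complex and the saddle point both come out a few kcal/mol too low relative to the separated molecules. +0.9 kcal/mol: by so much this step's barrier moves from B3LYP-D3(BJ)/def2-SVP, 4.2 kcal/mol, to ωB97M-V/def2-TZVP, 5.1 kcal/mol. The 308 steps of its class computed alike show +1.5 kcal/mol in the median for that change, eight of ten between +0.4 kcal/mol and +2.5 kcal/mol: this step lies inside that span. The barrier at B3LYP-D3(BJ)/def2-SVP with the class's median added came within 1.1 kcal/mol of the barrier at ωB97M-V/def2-TZVP in eight of ten or more of these steps: allow for as much on a next step of the class. On this step itself 4.2 kcal/mol with the median added gives 5.7 kcal/mol, 0.6 kcal/mol from the 5.1 kcal/mol at ωB97M-V/def2-TZVP: within that allowance; without the median added the miss is 0.9 kcal/mol; this step is itself among the 308 steps counted.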